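In the step `C[N:2]([SiH3:3])[CH:9]=[O:4]>>C/[N:2]=[CH:9]/[O:4][SiH3:3]`, what has to happen to Si3-O4 and Si3-N2, and what does the calculation give for the step?

The step drawn here, read from left to right, is a 1,3-shift of a silyl group from nitrogen to oxygen.

Si3-O4 forms and Si3-N2 breaks. The reactant is a formamide: N2 is bonded to a methyl group, to the silyl group and to C9, and C9 carries one hydrogen and a double bond to O4. Si3 carries three hydrogens, with N2 as its fourth partner. The product is an open-chain silyl imidate, neutral like the reactant, with O4 bonded to both C9 and Si3, and N2 bonded to the methyl group and C9 alone. N2-C9 rises to a double bond, and C9-O4 drops to a single bond.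

Each reaction energy is taken between the reactant and the product, each at its lowest located minimum; both levels are run on one set of geometries, from B3LYP-D3(BJ)/def2-SVP; the comparison is of electronic energies in the gas phase. This step's reaction energy reads 1.6 kcal/mol at M06-2X/def2-TZVP and 2.6 kcal/mol at ωB97M-V/def2-TZVP; the shift is +1.0 kcal/mol. For this class (198 counted steps), the same change of level shifts the reaction energy by +0.9 kcal/mol in the median, by +0.5 kcal/mol to +1.4 kcal/mol in eight of ten; this step is among those counted and lies inside that span. Given a further step of the class, add 0.9 kcal/mol to the value at M06-2X/def2-TZVP, and the result estimates that step's reaction energy at ωB97M-V/def2-TZVP, give or take 0.5 kcal/mol, that span's farthest reach from its median; the margin tells how well the one level can stand in for the other in this class, not how accurate either is. This step by the rule: 1.6 kcal/mol plus 0.9 kcal/mol comes to 2.5 kcal/mol; the value computed at ωB97M-V/def2-TZVP is 2.6 kcal/mol; the difference, 0.1 kcal/mol, is inside the margin.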